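`COC(=O)Oc1cc[c:9](-[c:6]2[n:1][o:5][c:8](=O)[o:2]2)cc1`

The ring carbon C6 carries an aryl group through C9 and is bonded to N1 and O2 within a five-membered ring, which O5 and C8 complete. C8 also bears the exocyclic carbonyl oxygen, and the aryl ring has a methyl carbonate group para to C9. The reaction as drawn is `COC(=O)Oc1cc[c:9](-[c:6]2[n:1][o:5][c:8](=O)[o:2]2)cc1>>COC(=O)Oc1cc[c:9]([N:1]=[C:6]=[O:2])cc1.O=[C:8]=[O:5]`. The step drawn here, read from left to right, is a loss of carbon dioxide from a dioxazolone to an isocyanate (the Lossen type).

The drawing shows what has to change. C9-N1 forms. C9-C6, N1-O5 and C8-O2 break. The aryl group thus ends on N1, C6-O2 rises to a double bond in the isocyanate, and O5-C8 rises to a double bond in carbon dioxide. The saddle point and the minima on both sides were optimised at B3LYP-D3(BJ)/def2-SVP, and every other level is a single point on those geometries. How high is the barrier at each level? What reaction energy belongs to each? How large is each shift in the barrier against the geometry's own level?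

Unless something else is named, an energy here is an electronic energy at B3LYP-D3(BJ)/def2-SVP in the gas phase, and a barrier is counted from the reactant at its lowest located minimum. The optimised saddle point lies at a 42.0 kcal/mol barrier in electronic energy above the reactant at its lowest located minimum at B3LYP-D3(BJ)/def2-SVP in the gas phase. The first single point yields a 49.4 kcal/mol barrier in electronic energy above the reactant at its lowest located minimum at PBE0-D3(BJ)/def2-SVP//B3LYP-D3(BJ)/def2-SVP in the gas phase. The second yields a 46.9 kcal/mol barrier in electronic energy above the reactant at its lowest located minimum at PBE0-D3(BJ)/def2-TZVP//B3LYP-D3(BJ)/def2-SVP in the gas phase. The third gives a 43.5 kcal/mol barrier in electronic energy above the reactant at its lowest located minimum at ωB97X-D/6-311+G(d,p)//B3LYP-D3(BJ)/def2-SVP in the gas phase. The fourth gives a 46.2 kcal/mol barrier in electronic energy above the reactant at its lowest located minimum at ωB97X-D/def2-TZVP//B3LYP-D3(BJ)/def2-SVP in the gas phase.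

Now the reaction energies. At the geometry's own level, the step has a reaction energy of -40.4 kcal/mol in electronic energy between the separate, relaxed molecules of the two sides at B3LYP-D3(BJ)/def2-SVP in the gas phase. The first single point yields a reaction energy of -35.0 kcal/mol in electronic energy between the separate, relaxed molecules of the two sides at PBE0-D3(BJ)/def2-SVP//B3LYP-D3(BJ)/def2-SVP in the gas phase. The second yields a reaction energy of -36.0 kcal/mol in electronic energy between the separate, relaxed molecules of the two sides at PBE0-D3(BJ)/def2-TZVP//B3LYP-D3(BJ)/def2-SVP in the gas phase. The third gives a reaction energy of -43.7 kcal/mol in electronic energy between the separate, relaxed molecules of the two sides at ωB97X-D/6-311+G(d,p)//B3LYP-D3(BJ)/def2-SVP in the gas phase. The fourth gives a reaction energy of -41.7 kcal/mol in electronic energy between the separate, relaxed molecules of the two sides at ωB97X-D/def2-TZVP//B3LYP-D3(BJ)/def2-SVP in the gas phase.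

The shifts in the barrier take the same sequence of levels. For the first single point, set against B3LYP-D3(BJ)/def2-SVP, PBE0-D3(BJ)/def2-SVP//B3LYP-D3(BJ)/def2-SVP raises the barrier, counted from the reactant at its lowest located minimum, by 7.4 kcal/mol, both in electronic energy in the gas phase. For the second, set against B3LYP-D3(BJ)/def2-SVP, PBE0-D3(BJ)/def2-TZVP//B3LYP-D3(BJ)/def2-SVP raises the barrier, counted from the reactant at its lowest located minimum, by 4.8 kcal/mol, both in electronic energy in the gas phase. For the third, set against B3LYP-D3(BJ)/def2-SVP, ωB97X-D/6-311+G(d,p)//B3LYP-D3(BJ)/def2-SVP raises the barrier, counted from the reactant at its lowest located minimum, by 1.4 kcal/mol, both in electronic energy in the gas phase. For the fourth, set against B3LYP-D3(BJ)/def2-SVP, ωB97X-D/def2-TZVP//B3LYP-D3(BJ)/def2-SVP raises the barrier, counted from the reactant at its lowest located minimum, by 4.2 kcal/mol, both in electronic energy in the gas phase.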